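`C[C@H:9]([O:3]N)[C@@H:2](N)[CH2:1]O`

How do I read this step from its structures, and what do I make of its barrier?

The bonds change in a ring of four atoms at the saddle point, C9, O3, C2 and C1 in that order round the ring, and the reaction as drawn is `C[C@H:9]([O:3]N)[C@@H:2](N)[CH2:1]O>>C[C@@H:9]([CH2:1]O)[C@H:2](N)[O:3]N`. The bonds that change in this step: a carbon-carbon bond forms, a carbon-oxygen bond forms, a carbon-carbon bond breaks and a carbon-oxygen bond breaks; the members of its class, steps that start from one molecule, drawn from two public data sets and recomputed here, share this pattern. For the class it counts which bonds change and which of them share an atom, nothing else in the molecule; no member has more than 10 non-hydrogen atoms.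

The reactant is an open chain of four carbons. At one end of it a methyl group stands on C9, which also bears one hydrogen and an aminooxy group, attached through O3, with the nitrogen on the far side of that oxygen. The neighbouring carbon, C2, bears one hydrogen and an amino group. C1 is the methylene end of the chain and carries a hydroxyl group. C9 and C2 are both stereocentres, drawn with a defined configuration on each side of the arrow.

Two bonds break and two form. C2-C1 breaks and C9-C1 forms: the hydroxymethyl group changes its carbon from C2 to C9. In the same step C9-O3 breaks and C2-O3 forms: the aminooxy group changes its carbon from C9 to C2. What is new in the product is a branched chain, with the hydroxymethyl group on C9, and a C2 that bears the amino nitrogen and O3 on one carbon.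

One level throughout, B3LYP-D3(BJ)/def2-SVP, geometries and harmonic frequencies included; 298.15 K, an ideal gas at 1 atm; in this class one molecule passes through the saddle point; each barrier is taken from the minimum at the reactant end of the path. A free energy of activation holds more than the electronic barrier: the changes in zero-point energy and thermal enthalpy, and the entropy change times minus the temperature. This step's barrier is 78.0 kcal/mol in electronic energy and 73.1 kcal/mol in free energy: a correction of -4.9 kcal/mol. -0.5 kcal/mol is the entropy term by itself: translation and nearly all rotation of the single molecule carry through to the saddle point unchanged. 92 steps of the class are counted: their median correction is -4.9 kcal/mol, and four of five run from -6.5 kcal/mol to -2.4 kcal/mol; this step's correction lies inside that range. Taking 4.9 kcal/mol off the electronic barrier of each of these steps gave the one in free energy to within 2.5 kcal/mol in at least four cases in five: the margin to keep. On this step the rule predicts 73.1 kcal/mol, the calculation finds 73.1 kcal/mol, 0.0 kcal/mol away, inside the margin. This step's electronic barrier is better taken from ωB97M-V/def2-TZVP, which on the same geometries gives 85.8 kcal/mol.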